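`CCC[C:4](=[CH2:8])[CH2:1][B-:7](F)(F)[N+:9](C)=[CH2:5]`

Boron B7 carries two fluorines and a formal minus charge, nitrogen N9 carries a methyl group and a formal plus charge, and C4 carries a propyl chain: `CCC[C:4](=[CH2:8])[CH2:1][B-:7](F)(F)[N+:9](C)=[CH2:5]>>CCC[C:4]([CH2:8][CH2:5][N:9](C)[B:7](F)F)=[CH2:1]`. The step drawn here, read from left to right, is a transfer of the allyl group from boron to the imine carbon within the adduct of an allylborane with an imine, over a ring of six, giving an aminoborane. In the reactant `[CH2:8]=[C:4](CCC)[CH2:1][B-:7](F)(F)[N+:9](=[CH2:5])C`, B7 is bound to N9 and to the methylene carbon C1. C1 is bound to C4, and C4 holds the terminal methylene carbon C8 by a double bond. N9 holds the methylene carbon C5 by a double bond. C8 and C5 are the two carbons that join: the C8-C5 bond forms, and C1-B7 breaks. C4-C1 rises to a double bond, C8-C4 drops to a single bond, and N9-C5 drops to a single bond. The product `[CH2:1]=[C:4](CCC)[CH2:8][CH2:5][N:9](C)[B:7](F)F` carries no formal charges. Its boron has three bonds, to the two fluorines and to N9, and its nitrogen is bound to the methyl group, B7 and C5. C1 is now the terminal methylene carbon, and C8 stands between C4 and C5. One level serves throughout, B3LYP-D3(BJ)/def2-SVP, and the energies are electronic; a solvent model enters by single points alone, on the geometries optimised in the gas phase; each barrier stands above the reactant at its lowest located minimum. The path computed for this step runs through the boat saddle point. This step has a barrier of 11.8 kcal/mol in the gas phase and one of 14.0 kcal/mol in a conductor-like polarizable continuum model of acetonitrile, a shift of +2.2 kcal/mol with the change of medium. Taking the 81 counted steps of the class together, the shift of the barrier has +2.1 kcal/mol as its median and +0.9 kcal/mol to +3.2 kcal/mol as the span of eight in ten; this step belongs to those counted and lies within that span. Turning to a further step of this class, the barrier in the conductor-like model of acetonitrile is estimated as the one in the gas phase plus 2.1 kcal/mol, plus or minus 1.2 kcal/mol, the farthest that the span runs from its median; what the margin covers is the shift's spread among the counted steps, not a model's error; more than half of the median shift is margin here (1.2 kcal/mol of 2.1 kcal/mol): the direction carries to a further step, the size much less so. With this step's own numbers the rule reads 11.8 kcal/mol plus 2.1 kcal/mol, or 13.9 kcal/mol; the calculation in the conductor-like model of acetonitrile gives 14.0 kcal/mol, a distance of 0.1 kcal/mol, inside the margin; with nothing added the gap would be 2.2 kcal/mol.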